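`Fc1ccc([N:9]=[N+:5]=[N-:3])cc1.c1cncc(C[C:1]#[CH:7])c1`

In the azide, N9 carries a phenyl ring with a fluorine para to it, and the chain runs on from N9 through N5, the formally positive nitrogen, to N3, the formally negative one. In the alkyne, C7 is the terminal carbon and bears a hydrogen, while C1 bears a methylene group, and that methylene links C1 to a pyridine ring at the position meta to the ring nitrogen. The reaction as drawn is `Fc1ccc([N:9]=[N+:5]=[N-:3])cc1.c1cncc(C[C:1]#[CH:7])c1>>Fc1ccc(-[n:9]2[n:5][n:3][c:1](Cc3cccnc3)[cH:7]2)cc1`. The step drawn here, read from left to right, is a 1,3-dipolar cycloaddition of an azide to an alkyne. Two bonds form: N9-C7 joins the aryl-bearing nitrogen to the hydrogen-bearing carbon, and N3-C1 joins the terminal nitrogen to the carbon with the methylene group. N9, N5, N3, C1 and C7 thus close into a ring, with C7 standing between N9 and C1. The product holds a five-membered triazole ring. The atoms of C7-C1 and of N5-N3 stay bonded to each other in that ring. The fluorine and the pyridine ring lie outside it, and none of their bonds is drawn as changing.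

The setting, unless another is named: electronic energy, B3LYP-D3(BJ)/def2-SVP, the gas phase, with a barrier measured from the complex of the two partners. Charges are IAO charges and bond orders are Wiberg bond orders in the IAO basis. Along the path, the two distances to read are N9-C7 and N3-C1: the point at 25% of the stretch of the path in which the bonds change has an electronic energy at B3LYP-D3(BJ)/def2-SVP in the gas phase of 21.3 kcal/mol above the complex of the two partners, with 2.25 Å for N9-C7 (bond order 0.22), 2.23 Å for N3-C1 (0.24). How high does the energy stand at the transition state? The climb comes out as a 21.5 kcal/mol barrier above the complex of the two partners, in electronic energy at B3LYP-D3(BJ)/def2-SVP in the gas phase. Beside it stands a 25.4 kcal/mol barrier above the complex of the two partners, in electronic energy at ωB97M-V/def2-TZVP//B3LYP-D3(BJ)/def2-SVP in the gas phase. Where does the transition state lie? 31% of the stretch of the path in which the bonds change lies before the transition state. How far have the two forming bonds changed in bond order at the transition state? At the transition state the two forming bonds stand, on average, at 22% of their change in bond order; under 40% counts as early and over 60% as late, so it is early; the per cent of the stretch measures something else, the place on the way. The path runs in one stage.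

Next on the path stand N9-C7 and N3-C1 again: the point at 96% of the stretch of the path in which the bonds change has an electronic energy at B3LYP-D3(BJ)/def2-SVP in the gas phase of 39.4 kcal/mol below the complex of the two partners, with 1.48 Å for N9-C7 (bond order 1.13), 1.41 Å for N3-C1 (1.23). At 96% of that stretch the path is not yet at its end: the energy there lies 25.7 kcal/mol above the minimum at the product end of the path. The calculation gives a -65.1 kcal/mol reaction energy between the minima at the two ends of the path, in electronic energy at B3LYP-D3(BJ)/def2-SVP in the gas phase.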